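Question: which bonds break and which are new in `C[O:5][C@@:4]1(CC(F)(F)F)[N:2]=[N:6]1>>C[O:5][C:4]CC(F)(F)F.[N:2]#[N:6]`, and what sits at the reacting atoms on each side? The step drawn here, read from left to right, is a loss of dinitrogen from a diazirine to a carbene.

C4-N2 and C4-N6 are the two bonds that break, and the drawing marks no new bond between atoms that stand apart on the reactant side. The reactant `C[O:5][C:4]1(CC(F)(F)F)[N:2]=[N:6]1` is a three-membered ring of one carbon and two nitrogen atoms. Its ring carbon, C4, holds two substituents besides the ring nitrogen atoms: a methoxy group, bonded through O5, and a trifluoroethyl group, bonded through its methylene carbon. O5 carries a methyl group, and the methylene carbon carries the trifluoromethyl group. N2 and N6 each have C4 and one another as partners, joined to one another by a double bond. The product side holds two separate molecules. One is the carbene `C[O:5][C:4]CC(F)(F)F`, in which C4 has two bonds, one to O5 and one to the methylene carbon. The other is dinitrogen `[N:2]#[N:6]`, in which N2 and N6 are joined by a triple bond and have no other partner. No atom on either side carries a formal charge as drawn.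

The energies are electronic, in the gas phase; a reaction energy is the difference between the separate, relaxed molecules of the two sides; both levels are run on one set of geometries, from B3LYP-D3(BJ)/def2-SVP. The reaction energy of this step is 6.4 kcal/mol at B3LYP-D3(BJ)/def2-SVP, 0.1 kcal/mol at ωB97M-V/def2-TZVP; the shift is -6.3 kcal/mol. Over 107 counted steps of this class, the median shift is -6.2 kcal/mol and eight of ten fall between -6.8 kcal/mol and -5.3 kcal/mol; this step is among those counted and lies inside that span. For a further step in this class, take 6.2 kcal/mol off its reaction energy at B3LYP-D3(BJ)/def2-SVP to estimate the one at ωB97M-V/def2-TZVP, allowing 0.9 kcal/mol (how far the span above reaches from its median); the margin tells how well the one level can stand in for the other in this class, not how accurate either is. This step by the rule: 6.4 kcal/mol less 6.2 kcal/mol comes to 0.2 kcal/mol; the value computed at ωB97M-V/def2-TZVP is 0.1 kcal/mol, 0.1 kcal/mol away, inside the margin.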